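Student: Which bonds have to be made and which have to break in `F[C:5]([CH:8]=[CH2:1])=[CH2:2].O=C1C=CC(=O)[CH:7]=[C:6]1Cl>>O=C1C=CC(=O)[C@H:7]2[CH2:2][C:5](F)=[CH:8][CH2:1][C@@:6]12Cl`?

Tutor: Two bonds have to be made, C1-C6 and C2-C7, and none has to break. The step drawn here, read from left to right, is a Diels-Alder reaction. On the left stand two molecules. One is an open chain of four carbons, C1, C8, C5 and C2, with a double bond at each end, and it carries a fluorine on C5. The other is a chlorinated benzoquinone: a six-membered ring with two carbonyl carbons opposite each other and a double bond between C6 and C7. C6 carries the chlorine, C7 carries a hydrogen, and each is bonded to one of the carbonyl carbons. On the right stands a single molecule of two six-membered rings that share C6 and C7. The new ring runs through C6, C1, C8, C5, C2 and C7. In it, C1-C8 drops to a single bond, C5-C2 drops to a single bond and C6-C7 drops to a single bond, while C8-C5 rises to a double bond. The fluorine on C5 now stands on a ring alkene carbon. C1 and C2 are ring methylene groups, bonded to C6 and C7 respectively.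

The comparison is of electronic energies in the gas phase; both levels are run on one set of geometries, from B3LYP-D3(BJ)/def2-SVP; a reaction energy is the difference between the separate, relaxed molecules of the two sides. The reaction energy of this step is -43.6 kcal/mol at B3LYP-D3(BJ)/def2-SVP, -34.8 kcal/mol at B3LYP-D3(BJ)/def2-TZVP; the shift is +8.8 kcal/mol. For this class (4,069 counted steps), the same change of level shifts the reaction energy by +7.6 kcal/mol in the median, by +5.0 kcal/mol to +8.9 kcal/mol in eight of ten; this step, one of those counted, lies inside that span. Given a further step of the class, the reaction energy at B3LYP-D3(BJ)/def2-TZVP is estimated as the one at B3LYP-D3(BJ)/def2-SVP plus 7.6 kcal/mol, give or take 2.6 kcal/mol (how far the span above reaches from its median); the margin tells how well the one level can stand in for the other in this class, not how accurate either is. For this step the rule yields -43.6 kcal/mol plus 7.6 kcal/mol, that is -36.0 kcal/mol; the calculation at B3LYP-D3(BJ)/def2-TZVP has -34.8 kcal/mol; 1.2 kcal/mol apart, inside the margin. This step's reaction energy is better taken from ωB97M-V/def2-TZVP, which on the same geometries gives -45.1 kcal/mol.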